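Bonds to make and break in `C[c:5]1[n:6][n:4][cH:8][n:2][n:11]1.CS[CH:10]=[CH2:3]>>CS[C@H:10]1[C@:5]2(C)[N:6]=[N:4][C@@H:8]([N:2]=[N:11]2)[CH2:3]1`: two form, C5-C10 and C8-C3, and none breaks outright. Everything else is a change of bond order among atoms that are already joined.

Start with the reactants as drawn. `C[c:5]1[n:6][n:4][cH:8][n:2][n:11]1` is a tetrazine, a six-membered ring of four nitrogens and two carbons, with the methyl group on C5 and a hydrogen on C8. C5 and C8 stand across the ring from each other: N6 and N4 link them on one side, N2 and N11 on the other. The partner `[CH2:3]=[CH:10]SC` is methyl vinyl sulfide. C10 carries the sulfur with its methyl group, and C3 is the methylene end of the double bond C10-C3.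

Note to self, get the pairing right: C10, the carbon with sulfur on it, bonds to C5, the ring carbon with the methyl group. C3 bonds to C8, the ring carbon with the hydrogen. The two substituted carbons end up as neighbours.

Now the order changes, one group at a time. C10-C3 drops to a single bond. C5-N11, N2-C8, C5-N6 and N4-C8 each drop to a single bond. N11-N2 and N6-N4 each rise to a double bond.

The product `CS[C@@H:10]1[CH2:3][C@H:8]2[N:4]=[N:6][C@:5]1(C)[N:11]=[N:2]2` is a cage: C5 and C8 are bridgeheads joined by three bridges of two atoms each, N6-N4, N11-N2 and C10-C3. Three six-membered rings share those bridges. Quick check on the neighbours: C5 has the methyl group, N6, N11 and C10; C8 has its hydrogen, N4, N2 and C3. Each of the four carbons C5, C8, C10 and C3 has three neighbours in the reactants and four in the product. Every atom of both reactants stays in the cage, with both nitrogen-nitrogen double bonds in place.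

Energies are electronic, at B3LYP-D3(BJ)/def2-SVP; the barrier is counted from the complex of the two partners; each number in a solvent rests on single points at the gas-phase geometries and is set against the gas phase; 0.5 kcal/mol or less counts as about the same. For this step the calculation finds a barrier of 17.8 kcal/mol in the gas phase. The conductor-like model lowers the barrier by 2.6 kcal/mol in acetonitrile and lowers it by 1.3 kcal/mol in toluene. SMD lowers the barrier by 2.0 kcal/mol in acetonitrile and raises it by 0.1 kcal/mol in toluene: the second counts as about the same as in the gas phase. The two continuum models part most for toluene: SMD gives a barrier 1.4 kcal/mol higher than the conductor-like model. By charge is meant the IAO charge. The labelled atoms are the six atoms of the tetrazine ring, C5, N6, N4, C8, N2 and N11, and the two alkene carbons C10 and C3; at them C5-C10 and C8-C3 form, C10-C3 and the four ring carbon-nitrogen bonds drop to single bonds, and N11-N2 and N6-N4 rise to double bonds. The labelled atoms bear 0.11 e less charge, whatever its sign, at the transition state than at the reactant end of the path. In every 100 steps computed alike whose labelled atoms bear over 0.10 e less charge, signs aside, at the transition state, acetonitrile in the conductor-like model lowers the barrier in 31, raises it in 33 and leaves it about the same in 36: this step belongs to the 31 with the lower barrier; in SMD acetonitrile lowers this step's barrier.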